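What barrier and what transition state does the step `c1ccc(C[C:7]([CH2:8][CH2:6][CH:2]=[CH2:1])=[CH2:9])cc1>>c1ccc(C[C:7](=[CH2:8])[CH2:9][CH2:1][CH:2]=[CH2:6])cc1` have, and how close does a forecast made from the structures alone come to the calculated values?

The forecaster could see the two structures, the bonds that change, the level and the medium, and it could see no number of the calculation. The drawing gives a chain of six carbons in the order C1, C2, C6, C8, C7, C9, with a double bond at each end of the chain. In the reactant, C1 and C9 are the two chain ends. C6-C8 breaks and C1-C9 forms. C1-C2 drops to a single bond while C2-C6 rises to a double bond. In the same step, C7-C9 drops to a single bond while C8-C7 rises to a double bond. The benzyl group stands on C7, between C8 and C9.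

As drawn, from left to right, this step is a Cope rearrangement.

The molecules on the two sides of this step are the same, though atoms have changed places: the step is degenerate.

The forecaster reasoned that identical molecules on both sides should put the transition state at the centre of the path. The forecaster judged that a group on the middle atom would lie evenly between the forming and the breaking bond. It concluded that this group would bias the transition state toward neither side. The forecaster thought that a saturated alkyl group at this position should bring a small electronic stabilisation, since the substituted carbon would carry some of the spread-out radical character. The forecaster assumed that the methylene group would insulate the phenyl ring from the reacting carbons. The barrier was expected to come out slightly below that of the unsubstituted parent hydrocarbon, with an entropic cost for the rotational freedom lost in the cyclic transition state. The forecaster pictured the forming and the breaking bond at one common distance, since the symmetry of the step should keep the two alike.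

The energies come next. Energies are given in free energy (low modes after Grimme, 1 atm) at M06-2X/def2-TZVP//B3LYP-D3(BJ)/def2-SVP in the gas phase and a barrier is counted from the minimum at the reactant end of the path, unless something else is named.

Across the whole step the calculation returns a 0.0 kcal/mol reaction energy between the minima at the two ends of the path, in free energy (low modes after Grimme, 1 atm) at M06-2X/def2-TZVP//B3LYP-D3(BJ)/def2-SVP in the gas phase. The path runs in one stage, and its saddle point has a single imaginary frequency of 529i cm-1. To reach that saddle point the molecule must pay a barrier of 37.2 kcal/mol above the minimum at the reactant end of the path, in free energy (low modes after Grimme, 1 atm) at M06-2X/def2-TZVP//B3LYP-D3(BJ)/def2-SVP in the gas phase. The blind forecast of 33.0 kcal/mol for the barrier in free energy (low modes after Grimme, 1 atm) above the minimum at the reactant end of the path at M06-2X/def2-TZVP//B3LYP-D3(BJ)/def2-SVP in the gas phase was 4.2 kcal/mol too low.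

The geometry of the saddle point is the second part of the answer. At this point the six reacting atoms form a ring in the chair shape. The bond that breaks begins with a C6-C8 distance of 1.55 Å at the reactant end of the path and passes through a C6-C8 distance of 2.08 Å at the transition state. The forecast of 1.97 Å for C6-C8 was 0.11 Å too short, which counts as a hit.

The new bond has a C1-C9 distance of 1.55 Å at the product end of the path and, on the way there, a C1-C9 distance of 2.08 Å at the transition state. The forecast of 1.97 Å for C1-C9 was 0.11 Å too short, which counts as a hit. C1-C9 at the transition state, 2.08 Å, and C6-C8, 2.08 Å, are about the same.

The electronic structure of the ring comes third. Charges are IAO charges and bond orders are Wiberg bond orders in the IAO basis, at B3LYP-D3(BJ)/def2-SVP.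

The optimised structure carries a bond order of 0.49 for C1-C9 at the transition state and a bond order of 0.49 for C6-C8. The two bonds at C2 show a bond order of 1.43 for C2-C6 and a bond order of 1.43 for C1-C2. The two bonds at C7 show a bond order of 1.41 for C8-C7 and a bond order of 1.41 for C7-C9. The chain end C1 has a charge of -0.30 e on C1 at the reactant end of the path and a charge of -0.25 e on C1 at the transition state. The chain end C9 has a charge of -0.31 e on C9 at the reactant end of the path and a charge of -0.27 e on C9 at the transition state. In the motion across the saddle point, of the stretching of the two forming and breaking bonds in the imaginary mode, C1-C9 makes up 50%.

What remains is the position of the transition state on the path. C1-C9 has covered 49% of the way to its product bond order at the transition state, and C6-C8 has covered 51% of the way to its product bond order. On average the two forming and breaking bonds stand at 50% of their change in bond order, and the structure has a synchronicity of 0.99 at the transition state. C6-C8 and C1-C9 are about equally far along at the transition state. The blind forecast that the transition state would be central holds: this is a central transition state.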